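Take the groups on the reacting atoms straight from the drawing: `CCC/C(C)=[C:6]1/[CH2:3][C:1](=O)[O:8]1>>CCCC(C)=[C:6]=[CH2:3].O=[C:1]=[O:8]`. The left side is one molecule. The ring of the reactant has four atoms: C1, C3, C6 and O8. C1 is the carbonyl carbon: it holds a doubly bonded oxygen outside the ring, and it is joined to C3 on one side and to O8 on the other. C3 is a plain methylene group, with two hydrogens and no other substituent. O8 is the ring oxygen and bears nothing else; it links C1 to C6. C6 bears no hydrogen. Outside the ring it carries a double bond to a further carbon, and that carbon holds a methyl group and a propyl group. Both alkyl groups stand one carbon away from C6, and C1, C3 and O8 carry no alkyl group at all. The right side shows two molecules, the hydrocarbon `C=C=C(C)CCC` and `O=C=O`.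

The step drawn here, read from left to right, is a loss of carbon dioxide from a 4-alkylidene beta-lactone to an allene.

Now count what has to change between the two sides. Two bonds of the ring break: C3-C1 and O8-C6. They lie opposite each other in the ring, so the ring comes apart into two fragments of two ring atoms each. One fragment is C1 with O8. It keeps the carbonyl oxygen and becomes carbon dioxide: C1-O8 rises to a double bond, and C1 then carries two double bonds to oxygen. The other fragment is C3 with C6, and it stays on the hydrocarbon: C3-C6 rises to a double bond. C6 then stands between two double bonds, the new one to C3 and the one it already had to the carbon with the methyl and propyl groups. That line of three carbons is the allene, with C3 as its methylene end. The methyl and propyl groups stay on the same carbon on both sides of the arrow. Every carbon and oxygen of the reactant turns up in one of the two products. What remains is to see how far the two breaking bonds have come at the saddle point of the path, and where that places this step among its class.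

At B3LYP-D3(BJ)/def2-SVP in the gas phase: electronic energies, counted from the minimum at the reactant end of the path; a bond's progress is the share made of its change in Wiberg bond order between the path's two ends. The step has a barrier of 44.4 kcal/mol and a reaction energy of -2.5 kcal/mol. The saddle point has C3-C1 at 1.77 Å (bond order 0.57) and O8-C6 at 2.19 Å (bond order 0.18). On the mean the two breaking bonds have come 60% of their way at the saddle point; the 60 steps of its class computed alike show a median of 61%, eight of ten between 60% and 63%: this step lies at the lower edge of that span, within a point of its end. These steps split at their median reaction energy, -3.3 kcal/mol: the more downhill half has its saddle points at a median of 62%, the other half at 61%: within a point of each other: in this class the two halves do not part; this step is of the less downhill half. Three classes computed alike, in the order of their median reaction energies, each with that median and with the median of how far the bonds have come at its saddle points: 158 steps of the kind a 1,3-dipolar cycloaddition of a nitrile oxide to an alkyne: -76.0 kcal/mol, 18%; 227 steps of the kind a 1,3-dipolar cycloaddition of an azimine to an alkene: -29.2 kcal/mol, 38%; this step's own class, 60 steps: -3.3 kcal/mol, 61%. In 0 of every 100 steps of this step's class the bond that stands in C3-C1's place is further along at the saddle point than the one in O8-C6's, in 97 the other way round; in 3 the two are level or no call can be made; in this step O8-C6 is the further along. On a next step of this step's class allow for 2 points to either side of the class's median: eight of ten or more of its steps lie within that.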